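`CC(C)/[CH:1]=[S+:7]/[O-:3].CCO[C:9](C)=[CH2:8]>>CCO[C@@:9]1(C)[C@H:1](C(C)C)[S:7][O:3][CH2:8]1`

`CC(C)/[CH:1]=[S+:7]/[O-:3].CC[C:9](C)=[CH2:8]>>CC[C@@:9]1(C)[C@H:1](C(C)C)[S:7][O:3][CH2:8]1`

As drawn, from left to right, either reaction is a 1,3-dipolar cycloaddition of a sulfine (a thiocarbonyl oxide) to an alkene.

The single change between the two structures sits on C9 of the alkene: the ethoxy member has an ethoxy group there, joined through its oxygen, and the ethyl member has an ethyl group, joined through carbon. The rest of the two drawings is identical. The sulfine has an isopropyl group and a hydrogen on C1, a double bond from C1 to S7, and O3 on S7. S7 carries a formal positive charge and O3 a formal negative one. The alkene has a methylene end, C8, and a fully substituted end, C9, which holds a methyl group as well as the group that is changed. In both reactions two bonds form, C1-C9 and O3-C8. No bond breaks as drawn; C1-S7 drops to a single bond, and C9-C8 drops to a single bond. The changed group therefore stands directly on a reacting atom, at one end of the new bond C1-C9. Each product is a neutral ring of five atoms, running C1, S7, O3, C8, C9 and back to C1, with sulfur and oxygen bonded to each other. C1 keeps its isopropyl group, and C9 keeps its two substituents.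

The kind of energy and the level stay the same throughout: electronic energy, at B3LYP-D3(BJ)/def2-SVP; a gap is called only where it is larger than 1.0 kcal/mol; both media use one set of geometries, optimised in the gas phase; both members' barriers are counted from the separated molecules. In the gas phase one finds a barrier of 16.8 kcal/mol for the ethoxy member and of 12.4 kcal/mol for the ethyl member; the gap is 4.4 kcal/mol, and the lower barrier is the ethyl member's. The barriers in a conductor-like polarizable continuum model of toluene are 18.1 kcal/mol for the ethoxy member and 13.6 kcal/mol for the ethyl member; between the two lies a gap of 4.5 kcal/mol, the ethyl member being the lower. From the gas phase to the conductor-like model of toluene the ethoxy member's barrier moves by +1.3 kcal/mol and the ethyl member's by +1.2 kcal/mol; the ethyl member's barrier less the ethoxy member's makes a gap of -4.4 kcal/mol before the change and of -4.5 kcal/mol after, a move of 0.1 kcal/mol. Across 436 counted pairs of 356 reactions in this class, a single barrier moves by a median of 1.2 kcal/mol, the gap of a pair by a median of 0.3 kcal/mol, signs left aside; eight of ten gaps stay within 0.6 kcal/mol; where the gap is called in the gas phase, in 297 pairs, the order holds in the conductor-like model of toluene in 272, turns in none and is too close to call in 25; this pair is one of those counted. Should a further pair of this class come up, the gap in the conductor-like model of toluene is usually found within 0.6 kcal/mol of the gap in the gas phase; a single barrier is another matter: its median move, 1.2 kcal/mol, is at least twice the gap's, 0.3 kcal/mol; what is counted is what the change of medium does to a pair's gap, not the error of the continuum model. Here the gap moves by 0.1 kcal/mol, which is within the allowance of 0.6 kcal/mol; the pair's order holds: the ethyl member has the lower barrier in the gas phase and in the conductor-like model of toluene.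

How often such an estimate holds was counted on some computed cases of the class; for further cases it may hold less often.

The def2-SVP basis is too small for the bonds of oxidised sulfur. Outside that comparison, on the same geometries, the more reliable ωB97M-V/def2-TZVP gives gas-phase barriers of 29.5 kcal/mol for the ethoxy member and 24.0 kcal/mol for the ethyl member.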